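`C[CH:8]1[CH2:1][C:3](C)(C)[C:7]1(O)O`

What sits on the reacting atoms? The reactant `CC1(C)C[CH:8](C)[C:7]1(O)[OH:4]` is a four-membered carbon ring. C7 is a ring carbon that bears two hydroxyl groups, one of them O4 with its hydrogen H4. One ring neighbour of C7 is C8, which bears a methyl group and one hydrogen. The other ring neighbour, labelled C3 in the second channel, bears two methyl groups, and the methylene carbon C1 joins C3 to C8.

Which bonds does each channel change? In channel 1, `CC1(C)C[CH:8](C)[C:7]1(O)[OH:4]>>CC(C)(C[CH2:8]C)[C:7](O)=[O:4]`, the ring bond C8-C7 breaks, O4-H4 breaks and C8-H4 forms, while C7-O4 rises to a double bond; the product `CCCC(C)(C)C(=O)O` is one open-chain molecule with a carboxylic acid group. In channel 2, `C[CH:8]1[CH2:1][C:3](C)(C)[C:7]1(O)O>>C[CH:8]=[C:7](O)O.C[C:3](C)=[CH2:1]`, the ring bonds C7-C3 and C8-C1 break, while C7-C8 and C3-C1 each rise to a double bond; the products are `CC=C(O)O` and `C=C(C)C`. In each channel the reacting atoms form a ring of four atoms at the transition state.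

What would one expect from the structures alone? The forecaster reasoned that both channels open the same small ring and that the contest should therefore be decided by the two transition states. It thought that a hydrogen bridging an oxygen and a carbon in a four-centre arrangement would be costly, because the orbitals should overlap poorly there. It reasoned that the gain from the new carbonyl group could hardly be felt at that transition state. For the fragmentation, the forecaster argued that the two hydroxyl groups on one carbon and the two methyl groups on the other should stabilise the fragments of the breaking ring bond. The forecaster expected that channel 2 would have the lower barrier, despite the more stable product it expected for channel 1.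

How do the two barriers stand? A convention comes before them: what follows is electronic energy at B3LYP-D3/TZVP in the gas phase wherever nothing else is named, with each barrier counted from the reactant as the data set optimised it on its own. The energies are the RGD1 data set's own, at B3LYP-D3/TZVP; the set assigned each saddle point to its reaction with a trained classifier and reports no path followed from any of them at a DFT level; bond orders and charges are ours, at B3LYP-D3(BJ)/def2-SVP on the data set's geometries. On the two barriers, the blind forecast that channel 2 would have the lower barrier does not hold: the barrier in electronic energy at B3LYP-D3/TZVP in the gas phase (above the reactant as the data set optimised it on its own) on channel 1, 64.7 kcal/mol, is lower than that on channel 2, 88.1 kcal/mol. For the size of the gap, the blind forecast of 8.0 kcal/mol for the gap by which channel 2 would lie below the other, both barriers taken in electronic energy at B3LYP-D3/TZVP in the gas phase (above the reactant as the data set optimised it on its own), came out 31.4 kcal/mol too large.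

What does that say of the outcome? In the calculation, the barrier in electronic energy at B3LYP-D3/TZVP in the gas phase (above the reactant as the data set optimised it on its own) of channel 2 lies 23.4 kcal/mol above that of channel 1. No winner is named among these channels: the data set holds further channels from this reactant that are not told here.

How do the reaction energies compare? The reaction energy in electronic energy at B3LYP-D3/TZVP in the gas phase (between the molecules of the two sides, each as the data set optimised it on its own) on channel 2, 18.5 kcal/mol, is higher than that on channel 1, -28.3 kcal/mol.

How far have the bonds of channel 1 come at its saddle point? On the quantities used from here on: the charges are IAO charges and the bond orders are of Wiberg's kind, in the IAO basis, at B3LYP-D3(BJ)/def2-SVP on the data set's geometries. For the two breaking bonds, C8-C7 stands at 60% of its change in bond order at the transition state of channel 1, and O4-H4 stands at 55% of its change in bond order. For the new bond to hydrogen, C8-H4 stands at 27% of its change in bond order. Set against the ring bond, at the transition state of channel 1, C8-C7 is further along than C8-H4. Likewise O4-H4 is further along than C8-H4 at the transition state of channel 1. As a whole, the transition state of channel 1 is central.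

And the bonds of channel 2? There C7-C3 stands at 79% of its change in bond order at the transition state of channel 2, and C8-C1 stands at 56% of its change in bond order. As a whole, the transition state of channel 2 is late.

Where does the charge sit on the atoms that both channels share? The computed charges are 0.52 e on C7 at the transition state of channel 1 and -0.32 e on C8. Beside them stand 0.56 e on C7 at the transition state of channel 2 and -0.34 e on C8.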